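`Clc1ccc([C:5]2=[CH:6][C@H:4]([SiH3:8])[CH:7]=[CH:3]2)cc1`

Si8-C7 and Si8-C4 are the bonds to be made and broken in `Clc1ccc([C:5]2=[CH:6][C@H:4]([SiH3:8])[CH:7]=[CH:3]2)cc1>>Clc1ccc([C:5]2=[CH:3][C@@H:7]([SiH3:8])[CH:4]=[CH:6]2)cc1`. The step drawn here, read from left to right, is a [1,5]-sigmatropic shift of a silyl group around a cyclopentadiene ring.

What is the starting molecule? The reactant `[SiH3:8][C@@H:4]1[CH:7]=[CH:3][C:5](c2ccc(Cl)cc2)=[CH:6]1` is a cyclopentadiene: a carbocycle of five atoms, C3, C4, C5, C6 and C7. As drawn, C5-C6 and C7-C3 are its two double bonds, while C4-C6 and C3-C5 are single. C4 is the ring atom with four single bonds. It carries the silyl group, through Si8, and one hydrogen.

Where does the silyl group go? Si8 starts on C4 and ends on C7, and these two carbons are directly bonded ring neighbours. The group therefore passes to the adjacent ring atom. Si8-C4 breaks and Si8-C7 forms, one bond lost and one bond new, and the silicon keeps its three hydrogens throughout.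

What becomes of the double bonds? They shift around the ring in the same step. C5-C6 drops to a single bond, and so does C7-C3. C4-C6 rises to a double bond, and so does C3-C5. C4 thus becomes a doubly bonded ring carbon with one hydrogen, and C7 becomes the ring atom with four single bonds, holding Si8 and its one hydrogen.

What is the product? It is `[SiH3][C@H]1C=CC(c2ccc(Cl)cc2)=C1`, again a cyclopentadiene. Its plain structure differs from that of the reactant only in the mark of handedness at the carbon holding silicon. The silyl group stands in both molecules at the same position relative to the aryl-bearing carbon, with one ring carbon between them. Reactant and product are therefore mirror images of each other.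

What else sits at the atoms that take part? C5 bears a para-chlorophenyl group, and this group stays on C5 from end to end. C5 is bonded to both C3 and C6, and each of those two carbons bears one hydrogen and nothing else. C6 is bonded to C4, and C3 is bonded to C7. The aryl-bearing carbon thus stands one ring atom away from each of the two carbons that exchange the silyl group.

How far along its path, then, does the saddle point of this step lie?

Energies are electronic, at B3LYP-D3(BJ)/def2-SVP in the gas phase, counted from the minimum at the reactant end of the path; how far a bond has come means the share made of its change in Wiberg bond order between the path's two ends. 14.3 kcal/mol up to the saddle point, +0.1 kcal/mol from end to end of the path. The saddle point in numbers: Si8-C7 2.16 Å (bond order 0.42) and Si8-C4 2.16 Å (bond order 0.43).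

50%: so far, on the mean, the two forming and breaking bonds have come at the saddle point; over 152 steps of the class, computed alike, the median is 51%, and the middle eight tenths run from 49% to 54%: this step lies at the lower edge of that span, within a point of its end. Halved at the median of their reaction energies, +1.4 kcal/mol, these steps show a median of 50% at the saddle points of the half with the lower reaction energies and of 52% in the other half: in this class the bonds have come less far at the saddle points of the steps with the lower reaction energies; this step is of the half with the lower reaction energies. Three classes, computed alike and ordered by their median reaction energies, each with that median and, behind it, the median of how far the bonds have come at its saddle points: 45 steps of the kind an addition of a singlet carbene to an alkyne (a cyclopropene forms): -66.8 kcal/mol, 26%; 90 steps of the kind a Wolff rearrangement: -23.2 kcal/mol, 40%; this step's own class, 152 steps: +1.4 kcal/mol, 51%. In this step's class the bonds have come within 3 points of the class's median in eight of ten or more of the steps: so much to allow for on a next step of the class; less far the lower that next step's reaction energy. At the more reliable ωB97M-V/def2-TZVP the median reaction energy for the Wolff rearrangement would be about -33 kcal/mol in place of -23.2 kcal/mol.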